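`COC(=O)C[N+:7](=[CH2:6])[O-:8].N#C[C:3](C#N)=[CH2:9]>>COC(=O)C[N:7]1[CH2:6][CH2:9][C:3](C#N)(C#N)[O:8]1`

`CC[N+:7](=[CH2:6])[O-:8].N#C[C:3](C#N)=[CH2:9]>>CC[N:7]1[CH2:6][CH2:9][C:3](C#N)(C#N)[O:8]1`

Taken from left to right as drawn, each of the two reactions is a 1,3-dipolar cycloaddition of a nitrone to an alkene.

One thing separates the two drawings: the group on N7, a (methoxycarbonyl)methyl group in the (methoxycarbonyl)methyl member and an ethyl group in the ethyl member. On the left-hand side of each reaction stand two molecules. One is the nitrone, with its methylene end C6 double-bonded to N7 and with O8 on N7; N7 carries a formal plus charge and O8 a formal minus charge. The other is the alkene, with its methylene end C9 double-bonded to C3, and with two cyano groups on C3. On the right-hand side stands one uncharged molecule with a ring of five atoms: N7, C6, C9, C3 and O8. Two bonds form, C6-C9 and O8-C3. C6-N7 drops to a single bond, and C9-C3 drops to a single bond. The formal charges on N7 and O8 are gone. On both sides the changed group sits on N7, directly on an atom whose bonds change. In the (methoxycarbonyl)methyl member a methylene stands between N7 and the ester group; in the ethyl member a methylene stands between N7 and a methyl end.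

A difference of 1.0 kcal/mol or less is too close to call; above that, the lower reaction energy is the more negative or less positive one; reactants and products keep the structures optimised at B3LYP-D3(BJ)/def2-SVP, at whichever level their energy is computed; either member's reaction energy is a difference between the separate, relaxed molecules of the two sides: right-hand side less left-hand side; the reaction energies compared are electronic ones, for the gas phase.

The (methoxycarbonyl)methyl member has a reaction energy of -30.2 kcal/mol at M06-2X/def2-TZVP, the ethyl member one of -27.6 kcal/mol, so that the (methoxycarbonyl)methyl member lies 2.6 kcal/mol lower.

For the reaction energy at ωB97M-V/def2-TZVP the calculation returns -31.8 kcal/mol for the (methoxycarbonyl)methyl member and -29.4 kcal/mol for the ethyl member, so that the (methoxycarbonyl)methyl member lies 2.4 kcal/mol lower.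

The difference, the ethyl member's reaction energy less the (methoxycarbonyl)methyl member's, is what a formal exchange would cost or give: the ethyl member's reaction forwards together with the (methoxycarbonyl)methyl member's backwards.

The shifts from M06-2X/def2-TZVP to ωB97M-V/def2-TZVP are -1.6 kcal/mol (the (methoxycarbonyl)methyl member) and -1.8 kcal/mol (the ethyl member); the difference was +2.6 kcal/mol and becomes +2.4 kcal/mol: a change of 0.2 kcal/mol.

For this class the count runs over 534 pairs, which draw on 643 reactions: the median sizes are 1.7 kcal/mol for the shift of a reaction energy and 0.3 kcal/mol for the change of a difference; in eight pairs out of ten the change stays at 0.6 kcal/mol or less; for the 381 pairs that can be ranked at M06-2X/def2-TZVP, the ranking at ωB97M-V/def2-TZVP is the same in 357, reversed in none and too close to call in 24; this pair was itself counted for the class.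

Given a further pair from this class, the difference at ωB97M-V/def2-TZVP can be put equal to the one at M06-2X/def2-TZVP, a rule that is off by 0.6 kcal/mol or less eight times out of ten; of the 381 ranked pairs the ranking survives in 357; single reaction energies are shifted at least twice as much, 1.7 kcal/mol against 0.3 kcal/mol in the median; whether either level is right in itself, these counts do not say.

This pair's own difference changes by 0.2 kcal/mol between the two settings, within the rule's 0.6 kcal/mol; the (methoxycarbonyl)methyl member stays the lower member, at M06-2X/def2-TZVP and at ωB97M-V/def2-TZVP.

How often such an estimate holds was counted on some computed cases of the class; for further cases it may hold less often.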